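Let us put both molecules on the board and read what is drawn. The first is `C/[N+:8]([CH2-:1])=[CH:6]/C#N`. Its nitrogen N8 carries the formal positive charge and a methyl group, and it sits between two carbons. One of them, C1, is a bare methylene end with the formal negative charge. The other, C6, carries one hydrogen and a cyano group. The second molecule is `C[C:7]#[C:9]C#N`, an alkyne whose two triple-bonded carbons differ in what they bear: C7 has a methyl group, C9 has a cyano group.

Now the product, `C[N:8]1[CH2:1][C:9](C#N)=[C:7](C)[C@H:6]1C#N`. It is a ring of five atoms, and going round it we pass nitrogen, the methylene carbon, the carbon with the cyano group, the carbon with the methyl group, and the carbon with hydrogen and cyano. Two bonds form: C6-C7 is a new bond, and C1-C9 is a new bond. This pairing puts the cyano-bearing end of the first molecule on the methyl-bearing carbon of the alkyne, and the methylene end on the cyano-bearing carbon. Inside the alkyne, C7-C9 is drawn triple on the left of the arrow and double on the right; inside the first molecule, C6-N8 goes from double to single. Formal charges are gone in the product.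

So we write our questions beside the drawing. How long are the two forming bonds at different places along the way, and what are their bond orders there? Where along the path does the transition state lie? How high is the barrier? Does the path run through in one go, or does it pause somewhere?

We need two conventions for what comes next. For the bonding, the bond orders are of Wiberg's kind, in the IAO basis. For the energies, barriers are counted from the complex of the two partners; unless something else is named they are given in electronic energy, in the gas phase, at B3LYP-D3(BJ)/def2-SVP.

We walk from the reactant end. On the climb, the thing to look at is the pair of carbon-carbon distances between the two molecules, each with its bond order: 24% into the stretch of the path in which the bonds change, the electronic energy at B3LYP-D3(BJ)/def2-SVP in the gas phase stands at 9.9 kcal/mol above the complex of the two partners; C6-C7 is 2.50 Å long (bond order 0.17), C1-C9 is 2.55 Å long (0.14).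

Where is the top of the climb? In the calculation, the transition state lies at 33% of the stretch of the path in which the bonds change, and judged by how far the bond changes have come, the transition state is early. The height of that top is our next question. The path's own profile yields a barrier in electronic energy above the complex of the two partners at B3LYP-D3(BJ)/def2-SVP in the gas phase that comes to 10.5 kcal/mol. A single-point energy on the same geometries gives a barrier in electronic energy above the complex of the two partners at ωB97M-V/def2-TZVP//B3LYP-D3(BJ)/def2-SVP in the gas phase that comes to 10.1 kcal/mol.

We cross to the far side of the top and look again at the same two distances and the same two bond orders, along with the energy: 49% into the stretch of the path in which the bonds change, the electronic energy at B3LYP-D3(BJ)/def2-SVP in the gas phase stands at 7.2 kcal/mol above the complex of the two partners; C6-C7 is 2.17 Å long (bond order 0.45), C1-C9 is 2.22 Å long (0.41).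

That leads on to how far along each new bond has got through its change. According to the bond orders, C6-C7 reaches half of its change at 52% of the stretch of the path in which the bonds change, and C1-C9 reaches half of its change at 55% of that stretch.

One question is still on the board, the one about a pause on the way to the ring. As for the overall form of the profile, the path runs in one stage.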